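Let us put the ring on the board and read it off as drawn. The reactant `N[c:9]1[nH][c:6](N)[c:4](O)[cH:3]1` is a five-membered ring with one ring nitrogen, which carries a hydrogen. C6 and C9 are the two carbons on either side of that nitrogen, and each bears an amino group. C4, next to C6, bears the hydroxyl group, and C3, between C4 and C9, carries only a hydrogen. In the product `N[C@:9]12N[C@@:6]1(N)[C:4](O)=[CH:3]2` the bond C6-C9 forms across the ring. So the ring nitrogen, C6 and C9 now make a three-membered ring, and C6, C4, C3 and C9 make a four-membered ring that shares the new bond. In the drawing, C4-C3 rises to a double bond.

What would we say without any number? The forecaster reasoned that the delocalisation of the five-membered ring would have to be given up entirely. It reasoned that the amino and hydroxyl groups would make the ring more reluctant to give it up. The forecaster thought that the fused bicyclic product would lie high above the reactant. From that it expected a transition state resembling the product, with the barrier only a short way above the product. The forecaster argued that only one bond forms and that the other geometric changes would go along with its shortening, so it expected one continuous ascent and descent.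

Now we walk the path, and we need our conventions on the board. For the energies, energies are given in electronic energy at B3LYP-D3(BJ)/def2-SVP in the gas phase, unless something else is named, and a barrier is counted from the minimum at the reactant end of the path. For the bonding, by bond order is meant the Wiberg bond order in the IAO basis, by charge the IAO charge.

The thing to watch is the distance between the two carbons beside the nitrogen. On the way up, at 25% of the stretch of the path in which the bonds change the electronic energy at B3LYP-D3(BJ)/def2-SVP in the gas phase is 81.1 kcal/mol above the minimum at the reactant end of the path, with C6-C9 at 2.03 Å (bond order 0.28).

Where is the top? The calculation gives an 83.1 kcal/mol barrier in electronic energy above the minimum at the reactant end of the path at B3LYP-D3(BJ)/def2-SVP in the gas phase. Beside it the calculation gives a 79.4 kcal/mol barrier in electronic energy above the minimum at the reactant end of the path at ωB97M-V/def2-TZVP//B3LYP-D3(BJ)/def2-SVP in the gas phase. On the height, the blind forecast of 62.0 kcal/mol for the barrier in electronic energy above the minimum at the reactant end of the path at B3LYP-D3(BJ)/def2-SVP in the gas phase came out 21.1 kcal/mol too low.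

Next we ask where on the stretch this top sits. The calculation says that the transition state lies at 51% of the stretch of the path in which the bonds change. On its position, the blind forecast that the transition state would be late does not hold: judged by how far the bond changes have come, the transition state is central.

We go on past the top and look at the same pair of carbons again. There, at 73% of the stretch of the path in which the bonds change the electronic energy at B3LYP-D3(BJ)/def2-SVP in the gas phase is 80.8 kcal/mol above the minimum at the reactant end of the path, with C6-C9 at 1.64 Å (bond order 0.70).

What remains is the course of the path as a whole, and there the blind forecast that the path would run in one stage holds: along the path the bonds change in one stage.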